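The nitrile oxide `Br[C:3]#[N+:1][O-:7]` is a chain of three atoms, C3, N1 and O7, with a bromine on C3. C3 is triply bonded to N1, N1 bears the formal positive charge, and O7 at the other end of the chain bears the formal negative charge.

Its partner `c1cncc([C:5]2=[CH:4]CCC2)c1` is a ring of five carbons with one double bond, C4-C5. The two carbons of that bond carry different groups. C5 bears a pyridine ring and a ring methylene group, while C4 bears a hydrogen and a ring methylene group. Which end of the chain meets which end of the double bond?

Two pairings exist, and each makes two new bonds. In path 1, drawn as `Br[C:3]#[N+:1][O-:7].c1cncc([C:5]2=[CH:4]CCC2)c1>>Br[C:3]1=[N:1][O:7][C@:5]2(c3cccnc3)CCC[C@H:4]12`, C3-C4 forms and O7-C5 forms. The oxygen lands on the carbon that bears the pyridine ring, and the carbon with the bromine joins the carbon with the hydrogen. In path 2, drawn as `Br[C:3]#[N+:1][O-:7].c1cncc([C:5]2=[CH:4]CCC2)c1>>Br[C:3]1=[N:1][O:7][C@H:4]2CCC[C@@:5]12c1cccnc1`, C3-C5 forms and O7-C4 forms. The pairing is now crossed: the carbon with the bromine joins the carbon with the pyridine ring, and the oxygen lands on the carbon with the hydrogen.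

On either path the new ring contains C3, N1, O7, C4 and C5, while C3-N1 drops to a double bond and C4-C5 drops to a single bond. The products are `Br[C:3]1=[N:1][O:7][C@:5]2(c3cccnc3)CCC[C@H:4]12` and `Br[C:3]1=[N:1][O:7][C@H:4]2CCC[C@@:5]12c1cccnc1`, each with two fused rings of five atoms that share C4-C5. Three questions stay open: how far the new bonds have come at each transition state, how high each barrier is, and whether the two barriers stand apart.

The bonds are followed through their bond orders. The bond orders are of Wiberg's kind, in the IAO basis, at B3LYP-D3(BJ)/def2-SVP. On path 1 the reacting atoms form a ring of five atoms at the transition state, and the optimised structure has lengths of 2.26 Å for C3-C4 and 2.58 Å for O7-C5 at the transition state of path 1. In terms of bond order, C3-C4 has made 25% of its change in bond order, and O7-C5 has made 15% of its change in bond order.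

Path 2 also has a ring of five reacting atoms at its transition state. Its saddle point shows lengths of 2.30 Å for C3-C5 and 2.34 Å for O7-C4 at the transition state of path 2. Here C3-C5 has made 25% of its change in bond order, and O7-C4 has made 23% of its change in bond order. Where do these two saddle points stand along their paths? The transition state is early in both paths.

Both paths start from the same two molecules, and the next question is how high each saddle point stands. The setting, unless another is named: electronic energy, ωB97M-V/def2-TZVP//B3LYP-D3(BJ)/def2-SVP, the gas phase, with a barrier measured from the separated molecules. Set side by side, the barrier in electronic energy above the separated molecules at ωB97M-V/def2-TZVP//B3LYP-D3(BJ)/def2-SVP in the gas phase on path 2, 8.7 kcal/mol, and that on path 1, 8.0 kcal/mol, are about the same.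

How wide is the gap between them? The barrier in electronic energy above the separated molecules at ωB97M-V/def2-TZVP//B3LYP-D3(BJ)/def2-SVP in the gas phase of path 1 and that of path 2 lie 0.7 kcal/mol apart, which counts as about the same. Does that gap name a path? Path 1 and path 2 lie too close to name a winner.

What of the products? Path 1 ends with O7 on C5, and path 2 ends with O7 on C4. For these two fused products, the reaction energy in electronic energy between the separate, relaxed molecules of the two sides at ωB97M-V/def2-TZVP//B3LYP-D3(BJ)/def2-SVP in the gas phase on path 2, -58.7 kcal/mol, is higher than that on path 1, -60.5 kcal/mol.

The optimised structures also have barriers at the level that produced them. What do those barriers come to? In the calculation, the barrier in electronic energy above the separated molecules at B3LYP-D3(BJ)/def2-SVP in the gas phase on path 1, 2.3 kcal/mol, is lower than that on path 2, 3.6 kcal/mol.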